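What is the barrier of this step, and how far does the number differ from one level of theory to another?

Let us start with the drawing: `CC[C:6]#[N+:8][CH2-:9].C1CC[C:3](=[O:4])C1>>CC[C:6]1=[N:8][CH2:9][O:4][C:3]12CCCC2`. In the left-hand molecule, C6 carries an ethyl group and a triple bond to N8. N8 bears the formal positive charge and is joined to C9, a methylene end with the formal negative charge. In the second molecule, C3 is the carbonyl carbon of a five-membered ring, with a ring methylene group on each side and a double bond to O4.

Now compare the two sides. C6-C3 forms and C9-O4 forms, while C3-O4 drops to a single bond and C6-N8 drops to a double bond. The product holds a new five-membered ring that shares one carbon with the old ring.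

As drawn, from left to right, this step is a 1,3-dipolar cycloaddition of a nitrile ylide to a carbonyl group.

The saddle point and the minima on both sides were optimised at B3LYP-D3(BJ)/def2-SVP, and every other level here is a single point on those structures. That leaves three questions. How high is the barrier? What does each level give for it? And what is the reaction energy?

The level is B3LYP-D3(BJ)/def2-SVP in the gas phase and the energies are given in electronic energy, unless something else is named; a barrier is counted from the separated molecules. The starting figure is a barrier of 3.4 kcal/mol in electronic energy above the separated molecules at B3LYP-D3(BJ)/def2-SVP in the gas phase. Changing the basis set alone, the calculation arrives at a barrier of 5.5 kcal/mol in electronic energy above the separated molecules at B3LYP-D3(BJ)/def2-TZVP//B3LYP-D3(BJ)/def2-SVP in the gas phase. A second functional comes next, with a barrier of 3.4 kcal/mol in electronic energy above the separated molecules at M06-2X/6-31G(d)//B3LYP-D3(BJ)/def2-SVP in the gas phase. Its other basis set brings a barrier of 5.0 kcal/mol in electronic energy above the separated molecules at M06-2X/6-311+G(d,p)//B3LYP-D3(BJ)/def2-SVP in the gas phase. Two further functionals complete the series. One of them yields a barrier of 7.0 kcal/mol in electronic energy above the separated molecules at ωB97X-D/def2-TZVP//B3LYP-D3(BJ)/def2-SVP in the gas phase. The other yields a barrier of 5.2 kcal/mol in electronic energy above the separated molecules at ωB97M-V/def2-TZVP//B3LYP-D3(BJ)/def2-SVP in the gas phase.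

Now the two ends of the path, in the same order of levels. We begin with a reaction energy of -52.3 kcal/mol in electronic energy between the separate, relaxed molecules of the two sides at B3LYP-D3(BJ)/def2-SVP in the gas phase. The next entry is a reaction energy of -47.1 kcal/mol in electronic energy between the separate, relaxed molecules of the two sides at B3LYP-D3(BJ)/def2-TZVP//B3LYP-D3(BJ)/def2-SVP in the gas phase. The second functional contributes a reaction energy of -62.7 kcal/mol in electronic energy between the separate, relaxed molecules of the two sides at M06-2X/6-31G(d)//B3LYP-D3(BJ)/def2-SVP in the gas phase. With its other basis set there is a reaction energy of -57.4 kcal/mol in electronic energy between the separate, relaxed molecules of the two sides at M06-2X/6-311+G(d,p)//B3LYP-D3(BJ)/def2-SVP in the gas phase. The remaining two entries are a reaction energy of -55.1 kcal/mol in electronic energy between the separate, relaxed molecules of the two sides at ωB97X-D/def2-TZVP//B3LYP-D3(BJ)/def2-SVP in the gas phase and a reaction energy of -58.6 kcal/mol in electronic energy between the separate, relaxed molecules of the two sides at ωB97M-V/def2-TZVP//B3LYP-D3(BJ)/def2-SVP in the gas phase.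

That leaves the barrier at each level set against the level of the optimisation. Take the change of basis set: going from B3LYP-D3(BJ)/def2-SVP to B3LYP-D3(BJ)/def2-TZVP//B3LYP-D3(BJ)/def2-SVP, in electronic energy in the gas phase, raises the barrier, counted from the separated molecules, by 2.1 kcal/mol. For the second functional, going from B3LYP-D3(BJ)/def2-SVP to M06-2X/6-31G(d)//B3LYP-D3(BJ)/def2-SVP, in electronic energy in the gas phase, moves the barrier, counted from the separated molecules, by 0.0 kcal/mol, which counts as about the same. With its other basis set, going from B3LYP-D3(BJ)/def2-SVP to M06-2X/6-311+G(d,p)//B3LYP-D3(BJ)/def2-SVP, in electronic energy in the gas phase, raises the barrier, counted from the separated molecules, by 1.6 kcal/mol. Then come the two further functionals: going from B3LYP-D3(BJ)/def2-SVP to ωB97X-D/def2-TZVP//B3LYP-D3(BJ)/def2-SVP, in electronic energy in the gas phase, raises the barrier, counted from the separated molecules, by 3.6 kcal/mol. Lastly, going from B3LYP-D3(BJ)/def2-SVP to ωB97M-V/def2-TZVP//B3LYP-D3(BJ)/def2-SVP, in electronic energy in the gas phase, raises the barrier, counted from the separated molecules, by 1.8 kcal/mol.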